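Two starting molecules, two ways to join them. I write them down. One is `C[N:8]=[N+:4]=[N-:1]`, a chain of three nitrogens with a methyl group on N8, N4 in the middle and N1 at the free end. The other is `c1cc([C:3]#[CH:2])co1`, with a triple bond between C2 and C3. C2 bears a hydrogen. C3 bears a five-membered ring with one oxygen in it. Both paths start from exactly these two structures. What differs is the pairing of the ends.

The chain has two ends, N8 and N1. The triple bond has two carbons, C2 and C3. Each end needs a carbon, and that leaves two pairings. I draw one of them: `C[N:8]=[N+:4]=[N-:1].c1cc([C:3]#[CH:2])co1>>C[n:8]1[n:4][n:1][c:3](-c2ccoc2)[cH:2]1`. Here N8-C2 forms and N1-C3 forms. This is the substituted carbon at terminal nitrogen path. I draw the other: `C[N:8]=[N+:4]=[N-:1].c1cc([C:3]#[CH:2])co1>>C[n:8]1[n:4][n:1][cH:2][c:3]1-c1ccoc1`. Here N8-C3 forms and N1-C2 forms. This is the substituted carbon at substituted nitrogen path.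

Each pairing closes a five-membered ring of N8, N4, N1, C2 and C3. N8-N4 and N4-N1 stay in that ring, and C2-C3 stays in it too. The two products differ in one place. In `C[n:8]1[n:4][n:1][c:3](-c2ccoc2)[cH:2]1` the carbon with the oxygen ring is bonded to N1. In `C[n:8]1[n:4][n:1][cH:2][c:3]1-c1ccoc1` it is bonded to N8, the nitrogen with the methyl group.

Anything I say on bonds needs its measure. Bond orders are Wiberg bond orders in the IAO basis, at B3LYP-D3(BJ)/def2-SVP. Now I fix my questions. How far have the new bonds come at each transition state? How high is the barrier on each path? Can the calculation tell the two paths apart? Does one new bond stand out in either of them?

I take the substituted carbon at terminal nitrogen path now. At its transition state the reacting atoms form a ring of five atoms. N8-C2 and N1-C3 are the bonds to watch. How far has each one come? N8-C2 stands at 23% of its change in bond order at the transition state of the substituted carbon at terminal nitrogen path, and N1-C3 stands at 20% of its change in bond order.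

Next I take the substituted carbon at substituted nitrogen path. Its transition state also has a ring of five reacting atoms. The bonds to watch are N8-C3 and N1-C2. Where do they stand? N8-C3 stands at 20% of its change in bond order at the transition state of the substituted carbon at substituted nitrogen path, and N1-C2 stands at 24% of its change in bond order.

Now I need the height of each transition state. The level is ωB97M-V/def2-TZVP//B3LYP-D3(BJ)/def2-SVP in the gas phase, the energies are given in electronic energy and a barrier is counted from the separated molecules, unless something else is named. I set the two paths side by side. The barrier in electronic energy above the separated molecules at ωB97M-V/def2-TZVP//B3LYP-D3(BJ)/def2-SVP in the gas phase on the substituted carbon at substituted nitrogen path, 19.5 kcal/mol, and that on the substituted carbon at terminal nitrogen path, 19.4 kcal/mol, are about the same. What gap is that? The barrier in electronic energy above the separated molecules at ωB97M-V/def2-TZVP//B3LYP-D3(BJ)/def2-SVP in the gas phase of the substituted carbon at terminal nitrogen path and that of the substituted carbon at substituted nitrogen path lie 0.1 kcal/mol apart, which counts as about the same. Can the calculation separate the paths? The substituted carbon at terminal nitrogen path and the substituted carbon at substituted nitrogen path lie too close to name a winner.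

I go back to the transition states. Each has two new bonds. Does one of the two stand further on in either path? For the terminal nitrogen pairing, at the transition state of the substituted carbon at terminal nitrogen path, N8-C2 and N1-C3 are about equally far along. For the other pairing, N1-C2 and N8-C3 are about equally far along at the transition state of the substituted carbon at substituted nitrogen path. Do the paths differ in how far the bonds have come overall? The two paths are about the same in the mean share of their change in bond order that the two forming bonds have made and the synchronicity, all at the transition state. And where do the transition states stand on the way from the starting molecules to the ring? The transition state is early in both paths.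

What differs between the paths is still the place of C3. It is bonded to N1 in one product and to N8 in the other. How do the two products come out in energy? The reaction energy in electronic energy between the separate, relaxed molecules of the two sides at ωB97M-V/def2-TZVP//B3LYP-D3(BJ)/def2-SVP in the gas phase on the substituted carbon at substituted nitrogen path, -74.6 kcal/mol, and that on the substituted carbon at terminal nitrogen path, -75.6 kcal/mol, are about the same.

I ask about the two barriers once more. What do they come to? The barrier in electronic energy above the separated molecules at B3LYP-D3(BJ)/def2-SVP in the gas phase on the substituted carbon at substituted nitrogen path, 13.8 kcal/mol, and that on the substituted carbon at terminal nitrogen path, 13.9 kcal/mol, are about the same.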